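`CC(C)(C)c1cc(NC(=O)Nc2c[cH:5][c:2](-[c:3]3[cH:1]nc(NC4CC4)c4nc[n:10][n:8]43)[c:6]([CH3:4])c2)n(-c2cccc([N+](=O)[O-])c2)n1`

You asked what this ring turn costs, and the answer starts with the groups beside C2-C3 in this urea: `CC(C)(C)c1cc(NC(=O)Nc2c[cH:5][c:2](-[c:3]3[cH:1]nc(NC4CC4)c4nc[n:10][n:8]43)[c:6]([CH3:4])c2)n(-c2cccc([N+](=O)[O-])c2)n1`. Around C2-C3, C5 bears a hydrogen, C6 bears a methyl group, C1 bears a hydrogen and N8 belongs to a fused ring. The step is a turn about the bond linking two aromatic rings, through the flat form. The urea, the pyrazole and the nitrophenyl group all sit far along the chain from this bond. The origin of structures and energies is OrbMol v2, a neural network potential. The forecast that follows drew on the drawing and the motion alone.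

The forecaster took the methyl on C6 pressing against H1 on C1 as the main clash in the flat form, the same as in a biaryl with a single ortho methyl, and set the remote urea, pyrazole and nitrophenyl groups aside as weak electronic influences. On the other edge, H5 on C5 faced the bridgehead N8, which carried no hydrogen, and the five-membered ring splayed N10 outward, so the forecaster judged that H5 met little repulsion there and perhaps gained a weak attraction to the lone pair of N10. That relaxed edge, the forecaster reasoned, let the central bond bend in plane and tilt the methyl away from H1. The barrier was therefore placed a little below that of a typical singly methylated biaryl, with conjugation between the electron-poor fused ring and the phenylene adding a slight stabilisation of the flat form. At the start the forecaster pictured the rings well twisted, as the methyl demanded, yet short of perpendicular, as some conjugation survived.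

Energies are gas-phase electronic energy, measured from the starting form. The calculation gives this turn a barrier of 11.8 kcal/mol. The barrier comes from one initial conformer. The forecast of 6.5 kcal/mol for the barrier ended up 5.3 kcal/mol too low. Counted from the start, the final form is 3.1 kcal/mol higher. The final form then faces a return barrier of 8.7 kcal/mol.

Now follow the atoms through the turn. Before the turn the twist about C2-C3 is about 65°, at the transition state 0°, after the turn about 60°. The forecast of 57° for the twist at the start was about 8° too narrow. At the saddle point C6 faces C1 and C5 faces N8. At the saddle point the torsion C6-C2-C3-N8 comes to 180°. Read the two edges next. On the edge where C6 faces C1, the closest contact at the transition state is H4···H1 at 1.93 Å. Where C5 passes N8, H5···N10 closes to 2.01 Å at the saddle point. The bond and the angle at C3 complete the picture. The angle C2-C3-N8 reads 122° in the transition structure, against 120° before the turn and 120° after the turn. Before the turn C2-C3 is 1.48 Å, at the transition state 1.49 Å, after the turn 1.48 Å. Only this passage was computed, not the one that brings C6 past N8. A last word on where these figures come from. The potential approximates ωB97M-V/def2-TZVPD.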